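Let us begin with what the forecaster has in front of it: the drawn structures, the list of bonds that change, and the question. It has no number from the calculation, no orbital energy, no distance and no bond order. So we write on the board what it sees, which is `COC(=O)[C:8]#[N+:2][N-:6]C.C[C:3]#[C:1]c1ccco1>>COC(=O)[c:8]1[n:2][n:6](C)[c:3](C)[c:1]1-c1ccco1`.

The step drawn here, read from left to right, is a 1,3-dipolar cycloaddition of a nitrile imine to an alkyne.

Partner A is `C[N-:6][N+:2]#[C:8]C(=O)OC`, which bears N2, N6 and C8, and partner B is `C[C:3]#[C:1]c1ccco1`, which bears C1 and C3.

Let us walk along the two structures. In partner A, C8 carries the ester group, N2 stands between C8 and N6, and N6 carries a methyl group. In partner B, C1 and C3 are the two carbons of the triple bond; C1 carries the furan ring and C3 carries a methyl group. Two bonds form, C8-C1 and N6-C3, so a ring of five atoms closes: C8, N2, N6, C3 and C1.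

What can somebody make of that with only a pen? The forecaster reasoned that closing the new ring should release a great deal of energy. It reasoned that so strongly downhill a step should have an early transition state with both new bonds still long. The forecaster thought the ester would make C8 the reactive end of the dipole and N6 the less reactive end. The forecaster expected C8-C1 to be the shorter contact at the transition state and N6-C3 the longer one. The forecaster expected the ester on C8 and the furan ring on C1 to add to the barrier when they meet. It reasoned that the high reactivity of the dipole should hold that barrier from the complex in check.

Now we put the calculation up beside all of this. Unless something else is named, an energy here is an electronic energy at ωB97X-D/def2-TZVP on geometries from B3LYP-D3(BJ)/def2-SVP in the gas phase, and a barrier is counted from the complex of the two partners.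

Let us look at the orbitals each partner brings to the encounter. Partner A has the HOMO of partner A at -6.5 eV at B3LYP-D3(BJ)/def2-SVP and the LUMO of partner A at -1.2 eV at B3LYP-D3(BJ)/def2-SVP. Partner B has the HOMO of partner B at -5.9 eV at B3LYP-D3(BJ)/def2-SVP and the LUMO of partner B at -0.6 eV at B3LYP-D3(BJ)/def2-SVP. Pairing them across the two partners, the gap from the HOMO of partner A to the LUMO of partner B at B3LYP-D3(BJ)/def2-SVP, 5.9 eV, is larger than the gap from the HOMO of partner B to the LUMO of partner A at B3LYP-D3(BJ)/def2-SVP, 4.6 eV.

Next we want the saddle point that links the complex to the ring, and the calculation locates one with a single imaginary frequency of 333i cm-1. In that motion, C8-C1 makes up 64% of the stretching of the two forming bonds in the imaginary mode, and N6-C3 makes up 36% of the stretching of the two forming bonds in the imaginary mode.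

How high is the climb to it? The calculation arrives at an 18.0 kcal/mol barrier in electronic energy above the complex of the two partners at ωB97X-D/def2-TZVP//B3LYP-D3(BJ)/def2-SVP in the gas phase. The blind forecast of 16.0 kcal/mol for the barrier in electronic energy above the complex of the two partners at ωB97X-D/def2-TZVP//B3LYP-D3(BJ)/def2-SVP in the gas phase lies 2.0 kcal/mol under the calculated value and counts as a hit.

Let us turn to the two contacts, one at a time. The optimised structure has C8-C1 measuring 2.31 Å at the transition state. The forecast of 2.25 Å for C8-C1 is 0.06 Å shorter than the calculated value and counts as a hit.

Now the other side of the closing ring, where the calculation has N6-C3 measuring 2.42 Å. The forecast of 2.45 Å for N6-C3 is 0.03 Å longer than the calculated value and counts as a hit.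

For scale, we go to the other end of the path, where the ring is closed, and write down C8-C1 measuring 1.43 Å at the product end of the path and N6-C3 measuring 1.37 Å. The energy of the step comes out as a reaction energy of -103.6 kcal/mol in electronic energy between the minima at the two ends of the path at ωB97X-D/def2-TZVP//B3LYP-D3(BJ)/def2-SVP in the gas phase.

Distances are only one ruler, so we take a second one. By bond order is meant the Wiberg bond order in the IAO basis, by charge the IAO charge, at B3LYP-D3(BJ)/def2-SVP.

Back at the transition state, the two new contacts carry a C8-C1 bond order of 0.22 at the transition state and an N6-C3 bond order of 0.19. The framework that the partners bring along shows an N2-N6 bond order of 1.50, a C8-N2 bond order of 2.03 and a C1-C3 bond order of 2.47.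

How far along the way to the ring does that put the new bonds? C8-C1 has covered 17% of the way to its product bond order, and N6-C3 has covered 15% of the way to its product bond order. On average the two forming bonds stand at 16% of their change in bond order. At the transition state, C8-C1 and N6-C3 are about equally far along.

That leaves the look of the saddle point on our board. The blind forecast that the transition state would be early holds: this is an early transition state.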